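Start with what the drawing shows. The reactant `C/[C:4](=[N:5]/O)[C:8](=O)[CH:6](C)[CH3:2]` is a ketone whose carbonyl carbon C8 carries an isopropyl group on one side and an oxime carbon C4 on the other. C4 bears a methyl group and is doubly bonded to N5, and N5 carries a hydroxyl group. In the isopropyl group, C6 is the carbon joined to C8, and C2 is one of its two methyl carbons, with H2 on it. Counting round through H2, C2, C6, C8, C4 and N5 gives a ring of six atoms. The products are `[CH2:2]=[CH:6]C` and `C[C:4](=[C:8]=O)[NH:5]O`. To get there, N5-H2 forms, C2-H2 breaks and C6-C8 breaks. C6-C2 rises to a double bond, C8-C4 rises to a double bond, and C4-N5 drops to a single bond.

What would one expect from the structures alone? The forecaster reasoned that making a ketene from a ketone and trading a carbon-carbon single bond for a pi bond is costly, so that the barrier should be high. It reasoned that nitrogen is a good place for the hydrogen to land, and that this should take something off the cost. On the sequence, the forecaster mistakenly thought that the bond from the methyl carbon to hydrogen is the easier one to stretch, when that bond is in fact stronger than C6-C8. It therefore expected the hydrogen to be travelling toward nitrogen while the carbon-carbon bond was still only stretching. The forecaster pictured a single passage over one transition state, and it expected no intermediate. The forecaster judged that the transition state would have to carry a share of ketene and alkene character, and its guess for the position was central.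

Now the path itself, with two conventions to set down. For the energies, what follows is electronic energy at B3LYP-D3(BJ)/def2-SVP in the gas phase wherever nothing else is named, with each barrier counted from the minimum at the reactant end of the path. For the bonds, by bond order is meant the Wiberg bond order in the IAO basis, by charge the IAO charge.

The place to look at the reactant end is the gap between H2 and N5, alongside the two bonds that must go: at 2% of the stretch of the path in which the bonds change the electronic energy at B3LYP-D3(BJ)/def2-SVP in the gas phase is 18.6 kcal/mol above the minimum at the reactant end of the path, with N5-H2 at 2.02 Å (bond order 0.03), C2-H2 at 1.10 Å (0.93), C6-C8 at 1.69 Å (0.87).

Next, look at where the hydrogen sits between its two partners at the top of the climb, and at how far C6 and C8 stand apart there. The calculation gives this point as the summit: at 64% of that stretch the energy is 65.1 kcal/mol, with N5-H2 at 1.24 Å (bond order 0.52), C2-H2 at 1.44 Å (0.38), C6-C8 at 2.28 Å (0.30). For the two bonds to hydrogen, C2-H2 and N5-H2 are about equally far along at the transition state.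

How high is the climb? The calculation gives a barrier of 65.1 kcal/mol in electronic energy above the minimum at the reactant end of the path at B3LYP-D3(BJ)/def2-SVP in the gas phase. Single-point energies on the same geometries give a barrier of 71.9 kcal/mol in electronic energy above the minimum at the reactant end of the path at ωB97M-V/def2-TZVP//B3LYP-D3(BJ)/def2-SVP in the gas phase. On the height: the blind forecast of 46.0 kcal/mol for the barrier in electronic energy above the minimum at the reactant end of the path at B3LYP-D3(BJ)/def2-SVP in the gas phase came out 19.1 kcal/mol too low.

Is there a stop on the way? On the shape of the path: the blind forecast that the path would run in one stage holds: the path has a single stage.

Where does the summit lie between the two ends? On the position: the forecast that the transition state would be central does not hold: judged by how far the bond changes have come, the transition state is late.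

That leaves the question of which bond goes when. The calculation places the midpoints of the two breaking bonds as follows: C6-C8 is half changed at 52% of the stretch of the path in which the bonds change, and C2-H2 is half changed at 61% of that stretch. On the sequence: the blind forecast that C2-H2 would change before C6-C8 along the path has the numbers leaning against it: they put C6-C8 ahead, though not by enough on every measure for a firm call.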